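Start with the groups on the reacting atoms in `[CH2:2]=[N+:9]=[N-:8].CCO[C:6](C)=[CH2:4]>>CCO[C@:6]1(C)[CH2:2][N:9]=[N:8][CH2:4]1`. On one side stands `[CH2:2]=[N+:9]=[N-:8]`, the diazo compound. C2 is a methylene carbon with two hydrogens and no carbon group on it, and it is bonded to the central nitrogen N9. N9 holds the formal plus charge, and N8, at the end of the chain, holds the formal minus charge. On the other side stands `CCO[C:6](C)=[CH2:4]`, the alkene. Its carbon-carbon double bond runs between C6 and C4, and its two ends are unlike. C6 bears two groups: an ethoxy group, attached through its oxygen, and a methyl group. C4 is a bare methylene end with two hydrogens. Every substituent of the alkene therefore sits on C6, and C4 has none.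

The step drawn here, read from left to right, is a 1,3-dipolar cycloaddition of a diazo compound to an alkene.

The product `CCO[C@:6]1(C)[CH2:2][N:9]=[N:8][CH2:4]1` tells which ends meet. Two bonds form. C2-C6 is the new bond that joins the diazo carbon to the alkene carbon bearing the ethoxy and methyl groups. N8-C4 is the new bond that joins the end nitrogen to the bare methylene end. No bond breaks outright. C6-C4 drops to a single bond, and C2-N9 drops to a single bond as well. N9-N8 is drawn as a double bond on both sides of the arrow, and both formal charges are gone from the drawn product.

The product holds a ring of five members, read round as C6, C2, N9, N8, C4 and back to C6. The nitrogen pair has a methylene group on each side: C2 on N9 and C4 on N8. C6 stands between these two methylene carbons and keeps its ethoxy and methyl groups, now as a carbon with four single bonds.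

At the saddle point the reacting atoms C2, C6, C4, N8 and N9 form a ring of five atoms. How far have C2-C6 and N8-C4 come at that point, and where does this step stand among its like?

Counted from the complex of the two partners, the energies are electronic, at B3LYP-D3(BJ)/def2-SVP in the gas phase; how far a bond has come is measured by the share made of its change in Wiberg bond order from end to end of the path. The step has a barrier of 26.4 kcal/mol and a reaction energy of -20.5 kcal/mol. The saddle point in numbers: C2-C6 2.20 Å (bond order 0.37) and N8-C4 2.27 Å (bond order 0.34). On the mean the two forming bonds have come 36% of their way at the saddle point; the 657 steps of its class computed alike show a median of 34%, eight of ten between 27% and 39%: this step lies inside that span. Of these steps the half with a reaction energy of -23.3 kcal/mol or under has its saddle points at a median of 32%, the other half at 37%: in this class the bonds have come less far at the saddle points of the more downhill steps; this step is of the less downhill half. Three classes computed alike, in the order of their median reaction energies, each with that median and with the median of how far the bonds have come at its saddle points: a Diels-Alder reaction, 3,848 steps: -34.9 kcal/mol, 35%; this step's class, 657 steps: -23.3 kcal/mol, 34%; an ester pyrolysis (syn elimination of an acid from a carboxylic or carbonic ester), 54 steps: +9.6 kcal/mol, 53%. In this step's class the bonds have come within 7 points of the class's median in eight of ten or more of the steps: so much to allow for on a next step of the class; less far the more downhill that next step is. On the same geometries the more reliable ωB97M-V/def2-TZVP gives this step a reaction energy of -28.2 kcal/mol. At ωB97M-V/def2-TZVP the median reaction energy for this step's class would be about -31 kcal/mol in place of -23.3 kcal/mol.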